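`C[C:1]1=[C:10](Oc2ccccc2)[CH2:9][CH:3]=[CH:5][CH2:4]1`

A methyl group stands on C1 and a phenoxy group on C10, and these two carbons share one of the double bonds of the ring in `C[C:1]1=[C:10](Oc2ccccc2)[CH2:9][CH:3]=[CH:5][CH2:4]1`. The other double bond of that ring joins C3 and C5, which carry hydrogen alone. The ring has six members, and the two remaining ring atoms, C9 and C4, are methylene carbons: C9 is bonded to C10, the carbon with the phenoxy group, and C4 is bonded to C1, the carbon with the methyl group. Each methylene carbon thus has one substituted neighbour and one plain neighbour.

What does the step do to this ring? The reaction as drawn is `C[C:1]1=[C:10](Oc2ccccc2)[CH2:9][CH:3]=[CH:5][CH2:4]1>>C[c:1]1[c:10](Oc2ccccc2)[cH:9][cH:3][cH:5][cH:4]1.[H][H]`. One hydrogen leaves each methylene carbon, H9 from C9 and H4 from C4, and these two hydrogens leave as one molecule, `[H][H]`. C9 and C4 stand opposite each other in the ring, with C10 and C1 between them one way round and C3 and C5 the other way. H9-C9 and C4-H4 break, and H9-H4 forms. C9 and C4 each keep their other hydrogen.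

What becomes of the ring carbons? Every ring atom of `C[c:1]1[cH:4][cH:5][cH:3][cH:9][c:10]1Oc1ccccc1` is an aromatic carbon. C9-C10, C9-C3, C1-C4 and C4-C5, single bonds in the reactant, gain double-bond character. C10-C1 and C5-C3, the double bonds of the reactant, lose double-bond character and end as ring bonds of the same kind.

And the groups on the ring? The methyl group stays on C1 and the phenoxy group on C10, and these two carbons remain neighbours. The phenyl ring of the phenoxy group is the same ring on both sides of the reaction, and none of its bonds changes. In the product the oxygen links two aromatic rings.

How high is the barrier to this change?

No structure was relaxed in a solvent: each number there rests on single points at the gas-phase geometries and is set against the gas phase; energies are electronic, at B3LYP-D3(BJ)/def2-SVP, the barrier counted from the minimum at the reactant end of the path; 0.5 kcal/mol or less counts as about the same. For this step the calculation finds a barrier of 48.3 kcal/mol in the gas phase.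

In acetonitrile the conductor-like model lowers the barrier by 0.1 kcal/mol and SMD raises it by 0.1 kcal/mol: both count as about the same as in the gas phase. In toluene the conductor-like model leaves the barrier unchanged to the tenth of a kcal/mol and SMD raises it by 0.1 kcal/mol: both count as about the same as in the gas phase. Acetonitrile and toluene leave the barrier about where the other does, 0.1 kcal/mol apart, both in the conductor-like model.

Charges are IAO charges. The named atoms, as drawn, are the ring carbons C1, C10, C9, C3, C5 and C4 with H9 and H4, and at them H9-C9 and C4-H4 break, H9-H4 forms, and the ring bonds C9-C10, C9-C3, C1-C4, C4-C5, C10-C1 and C5-C3 change their order. At the transition state the named atoms bear 0.35 e less charge, signs aside, than at the reactant end of the path. Of every 100 steps computed alike whose named atoms bear over 0.10 e less charge, signs aside, at the transition state, acetonitrile in the conductor-like model lowers the barrier in 31, leaves it about the same in 35 and raises it in 34: this step is one of the 35 with about the same barrier; in SMD acetonitrile leaves this step's barrier about the same.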